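I start with what hangs on the reacting atoms in the drawing: `CC(=O)c1ccc([C@@H:1]2[CH:9]=[CH:3][CH2:8][N:5]=[N:4]2)cc1>>CC(=O)c1ccc(/[CH:1]=[CH:9]/[CH:3]=[CH2:8])cc1.[N:5]#[N:4]`. As drawn, from left to right, this step is a retro-Diels-Alder loss of dinitrogen from a 3,6-dihydropyridazine to a diene.

The reactant is a ring of six atoms, four carbons and two nitrogens. C1 carries the substituent: it bears one hydrogen and a benzene ring with an acetyl group para to C1, and its ring neighbours are N4 and C9, so this carbon is a stereocentre as drawn. C8 is a plain methylene with two hydrogens, joined to N5 and C3. C9 and C3 bear one hydrogen each and share the carbon-carbon double bond. N4 and N5 bear no hydrogen and share the nitrogen-nitrogen double bond. The two carbons that must let go of nitrogen are therefore different: C1 is benzylic and substituted, C8 is unsubstituted. Each of them stands next to the ring's alkene. The acetyl group's carbon-oxygen double bond is drawn the same on both sides of the arrow.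

Two bonds break, C1-N4 and C8-N5, and no bond forms between atoms that were apart. The rest is a shift of bond order. N5-N4 rises to a triple bond, and the two nitrogens leave as dinitrogen. C1-C9 rises to a double bond, C3-C8 rises to a double bond, and C9-C3 drops to a single bond. That leaves an open chain: C1 now bears the aryl group and a hydrogen on an E double bond, and C8 ends the chain as a terminal methylene.

Electronic energies in the gas phase, barriers from the reactant at its lowest located minimum; both levels on geometries from B3LYP-D3(BJ)/def2-SVP. Between B3LYP-D3(BJ)/def2-SVP and B3LYP-D3(BJ)/def2-TZVP this step's barrier moves by -1.9 kcal/mol: from 5.8 kcal/mol to 3.9 kcal/mol. For that change the class's median is -1.7 kcal/mol over 326 steps computed alike; eight of ten lie between -2.0 kcal/mol and -1.2 kcal/mol; this step lies inside that span. For a next step of this class computed alike: add the class's median to the barrier at B3LYP-D3(BJ)/def2-SVP and allow for 0.5 kcal/mol: so near the sum came to the barrier at B3LYP-D3(BJ)/def2-TZVP in eight of ten or more of these steps. For this step the sum is 4.1 kcal/mol and the barrier at B3LYP-D3(BJ)/def2-TZVP 3.9 kcal/mol: 0.2 kcal/mol apart, within the allowance.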